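Start with what the forecaster could see, and what it could not. It had the two structures, the bonds that change, the level, the medium and the question put to it, and it had no number from the calculation. You can stand in the same place. Partner A is `C[c:5]1[n:6][cH:11][cH:8][n:10][n:2]1`, which bears N2, C5, N6, C8, N10 and C11, and partner B is `[CH2:9]=[CH:3]NC(C)=O`, which bears C3 and C9. Partner A is a six-membered ring with three nitrogens. C5 carries the methyl group and stands between N2 and N6, while C8 stands between C11 and N10. In partner B, C3 carries the amide nitrogen and C9 is the terminal carbon of the alkene. Two bonds form, C5-C9 and C8-C3.

What can you reason from that alone? The forecaster reasoned that three ring nitrogens would pull electron density out of the carbons of partner A. It reasoned that the amide nitrogen of partner B would donate into the alkene and push density onto C9. The forecaster concluded that partner B should supply the electrons and that partner A should accept them. Which carbons should pair up? The forecaster argued that two nitrogen neighbours should make C5 a far stronger electrophile than C8 with its single one. So it expected C9 to meet C5, with C5-C9 well developed at the transition state and C8-C3 trailing it considerably.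

And the height of the climb? The forecaster thought that an acetamide nitrogen should be a weaker donor than an amine nitrogen. It thought that the methyl group should slightly slow the approach. Both points should push the barrier up. Finally, the look of the transition state. The forecaster reasoned that one loosely engaged bond and a ring whose bonds had hardly started to reorganise should mean an early transition state overall.

Now to the calculation. The saddle point between the two sides has a single imaginary frequency of 530i cm-1, and the path runs in one stage. What about the two contacts? The optimised structure has C5-C9 measuring 1.96 Å at the transition state. The forecast of 2.05 Å for C5-C9 was 0.09 Å too long, which counts as a hit. And C8-C3? In the calculation the same structure has C8-C3 measuring 2.28 Å. The forecast of 2.60 Å for C8-C3 was 0.32 Å too long. For scale, you can set beside these C5-C9 measuring 1.56 Å at the product end of the path and C8-C3 measuring 1.57 Å.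

How far have the bonds come? You need a yardstick for that: by bond order is meant the Wiberg bond order in the IAO basis, by charge the IAO charge, at B3LYP-D3(BJ)/def2-SVP. The two new bonds show a C5-C9 bond order of 0.51 at the transition state and a C8-C3 bond order of 0.31. The ring bonds of partner A come next, with an N2-N10 bond order of 1.64, an N6-C11 bond order of 1.63 and a C5-N6 bond order of 1.17. Put as progress, C5-C9 has made 54% of its change in bond order, and C8-C3 has made 34% of its change in bond order. The two forming bonds have made 44% of their change in bond order on average, and the computed structure has a synchronicity of 0.77 at the transition state. The blind forecast that the transition state would be early does not hold: this is a central transition state.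

That leaves the energies, and one convention has to come with them: barriers are counted from the separated molecules; unless something else is named they are given in electronic energy, in the gas phase, at PBE0-D3(BJ)/def2-SVP//B3LYP-D3(BJ)/def2-SVP. For the step as a whole you get a reaction energy of -20.1 kcal/mol in electronic energy between the separate, relaxed molecules of the two sides at PBE0-D3(BJ)/def2-SVP//B3LYP-D3(BJ)/def2-SVP in the gas phase. What does it cost to bring the partners into the shape of the saddle point, and what comes back? The 27.0 kcal/mol of electronic energy to distort partner A, the 12.2 kcal/mol of electronic energy to distort partner B and the electronic interaction energy of -23.8 kcal/mol between them add up to the barrier of 15.4 kcal/mol in electronic energy above the separated molecules at B3LYP-D3(BJ)/def2-SVP in the gas phase. And how high is the climb in the end? The calculation arrives at a barrier of 11.6 kcal/mol in electronic energy above the separated molecules at PBE0-D3(BJ)/def2-SVP//B3LYP-D3(BJ)/def2-SVP in the gas phase. The blind forecast of 17.0 kcal/mol for the barrier in electronic energy above the separated molecules at PBE0-D3(BJ)/def2-SVP//B3LYP-D3(BJ)/def2-SVP in the gas phase was 5.4 kcal/mol too high.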